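We start with the bonds that form and break, and we put the whole step on the board: `[Rh+2:6]<-1<-2<-3<-4(<-[cH-]5[cH]4[cH]3[cH]1[cH]52)(<-[n:3]1c(-c2[cH:5]c3c4c(n[nH]3)Nc3c(cccc3)Oc4c2)ccnc1)[O:4]C(C(C)(C)C)=[O:1]>>[Rh+2:6]<-1<-2<-3<-45(<-[cH]6[cH]4[cH]1[cH]2[cH-]36)(<-[O:4]=C([OH:1])C(C)(C)C)<-[n:3]1cnccc1-c1[c:5]5c2c3c(c1)Oc1ccccc1Nc3n[nH]2`. In the drawing Rh6-C5 and H5-O1 form while C5-H5 breaks. What happens here is a carbon-hydrogen cleavage at rhodium in which a bound carboxylate takes the hydrogen. The ligands of Rh6 at the start include cyclopentadienyl and pivalate. O4 is the oxygen on the metal, and O1 is the carbonyl oxygen of the same group, the atom that receives H5. Rh6 also holds N3 of a pyrimidine ring, and that ring carries the benzene ring of an indazole, with C5 next to the carbon that joins them. The indazole is fused in turn to a ring holding an amine nitrogen and an ether oxygen, and that ring carries a further benzene ring. At the end a new ring contains Rh6, N3 and C5, and pivalic acid sits on the metal through O4. The drawing keeps the cyclopentadienyl carbons on Rh6 at both ends, and the tert-butyl group and the fused rings simply ride along. Both energies and geometries stem from the neural network potential OrbMol v2. The system carries one positive charge in all, and the counterion was left out.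

Now we turn to what the drawing leaves open. Is C5 already near the metal before the new bond appears? At the start C5 is within reach of Rh6, a contact that is not drawn. How far has the metal come in by the saddle point? At the saddle point Rh6-C5 comes to 2.15 Å; it is 2.36 Å at the start and 2.03 Å at the end. Where is H5 on its way from C5 to O1? At the start C5-H5 is 1.09 Å, at the transition state 1.28 Å, and at the transition state H5-O1 is 1.34 Å, at the end 0.98 Å. Does it travel in a straight line? The angle C5-H5-O1 measures 176° at the transition state. Do the other holds on the metal stay in place? At the start Rh6-N3 is 2.09 Å, at the saddle point 2.08 Å, at the end 2.08 Å, and at the start Rh6-O4 is 2.03 Å, at the transition state 2.07 Å, at the end 2.14 Å. What angles frame C5 at the metal? The angle N3-Rh6-C5 is 77° at the transition state and 78° at the end, and the angle O4-Rh6-C5 is 96° in the transition state.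

Then we go to the energies. OrbMol v2 aims to copy ωB97M-V/def2-TZVPD; a small network trained at that level on similar steps corrected its electronic energies. What do we take as our zero? The start is the form with one arm of the carboxylate free, and the cost of getting there from the chelate is left out. The zero is the starting form, in gas-phase electronic energy. From that zero we read an activation barrier of 4.2 kcal/mol. The path was traced from one starting conformer. Counted from the start, the final form is 10.8 kcal/mol lower, and the same profile gives a barrier of 15.0 kcal/mol for the way back. The electronic energies contain no zero-point energy, while a hydrogen moves in this step. Just this step of the cycle was calculated.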